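Look first at the left side of `C1CO[B:6]([CH2:9][C:3]#[CH:1])O1.Fc1cccc([CH:4]=[O:7])c1>>Fc1cccc([C@@H:4]([CH:1]=[C:3]=[CH2:9])[O:7][B:6]2OCCO2)c1`. Boron B6 stands in a ring with two oxygen atoms and carries the methylene carbon C9. C9 is joined to C3, and a triple bond links C3 to the terminal carbon C1. Counted from boron, the chain runs B6, C9, C3, C1. In the second molecule, the carbonyl carbon C4 carries a hydrogen atom, the oxygen O7 and a benzene ring with a fluorine atom in the meta position.

As drawn, from left to right, this step is a propargylboration of an aldehyde, in which the far end of the triple bond takes the carbonyl carbon over a ring of six.

Partner A is `[CH:1]#[C:3][CH2:9][B:6]1OCCO1`, which bears C1, C3, B6 and C9, and partner B is `[O:7]=[CH:4]c1cccc(F)c1`, which bears C4 and O7.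

Which bonds must change? C1-C4 forms, B6-O7 forms and C9-B6 breaks. The drawing also has C3-C9 rising to a double bond, C1-C3 dropping to a double bond and O7-C4 dropping to a single bond. In the product, boron has left carbon and sits on O7, and C4 has become a stereocentre joined to C1.

Does all this pass through one saddle point, or is there an intermediate on the way? The path has a single stage, and its transition state has a single imaginary frequency of 307i cm-1.

How long are the three bonds at that point? C1, C3, C9, B6, O7 and C4 form a ring of six atoms there, with C1-C4 at 2.18 Å and B6-O7 at 1.53 Å and C9-B6 at 1.76 Å at the transition state. The ends of the path give the scale, with C1-C4 at 1.52 Å and B6-O7 at 1.35 Å at the product end of the path, and C9-B6 at 1.58 Å at the reactant end of the path.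

How far has each bond come? Progress is counted here in bond orders: the charges are IAO charges and the bond orders are of Wiberg's kind, in the IAO basis, at B3LYP-D3(BJ)/def2-SVP. For the new carbon-carbon bond, C1-C4 has covered 32% of the way to its product bond order at the transition state. For the breaking bond, C9-B6 has covered 32% of the way to its product bond order. At the oxygen, B6-O7 has covered 65% of the way to its product bond order. Comparing the boron-oxygen bond with the other two, B6-O7 is further along than C1-C4 at the transition state, and B6-O7 is further along than C9-B6 at the transition state. As for the sequence, along the path B6-O7 changes before C9-B6.

And the bonds of the carbon chain and the carbonyl group? The optimised structure has a bond order of 2.46 for C1-C3 at the transition state and a bond order of 1.27 for C3-C9, next to a bond order of 1.36 for O7-C4.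

Where does the saddle point lie between the two ends? The three forming and breaking bonds have made 43% of their change in bond order on average, and the saddle point is central.

Which partner gives electrons? The frontier orbitals offer one measure: the gap from the HOMO of partner B to the LUMO of partner A at B3LYP-D3(BJ)/def2-SVP, 8.1 eV, is larger than the gap from the HOMO of partner A to the LUMO of partner B at B3LYP-D3(BJ)/def2-SVP, 4.8 eV. The charges offer another: partner B has given up 0.08 e of charge at the transition state, and partner A has taken up 0.08 e of charge at the transition state.

How high is the barrier? For the energies, unless something else is named, barriers are counted from the separated molecules and given in electronic energy, in the gas phase, at PBE0-D3(BJ)/def2-TZVP//B3LYP-D3(BJ)/def2-SVP. The calculation gives a barrier of 7.1 kcal/mol above the separated molecules, in electronic energy at PBE0-D3(BJ)/def2-TZVP//B3LYP-D3(BJ)/def2-SVP in the gas phase.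

What does it cost to bend each partner into shape? The electronic distortion energy of partner A at B3LYP-D3(BJ)/def2-SVP in the gas phase, 44.8 kcal/mol, is larger than that of partner B, 10.7 kcal/mol. The two partners then meet, and the 44.8 kcal/mol of electronic energy to distort partner A, the 10.7 kcal/mol of electronic energy to distort partner B and the electronic interaction energy of -50.0 kcal/mol between them add up to the barrier of 5.5 kcal/mol in electronic energy above the separated molecules at B3LYP-D3(BJ)/def2-SVP in the gas phase.

Where does the step end? In the calculation, its end point comes at a reaction energy of -41.0 kcal/mol between the separate, relaxed molecules of the two sides, in electronic energy at PBE0-D3(BJ)/def2-TZVP//B3LYP-D3(BJ)/def2-SVP in the gas phase.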